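The reactant `[O:5]1[CH2:1][CH2:7][C@@H:2]2[CH2:9][C@H:6]12` is a bicycle. A ring of five atoms holds O5, C1, C7, C2 and C6, and a ring of three atoms holds C2, C9 and C6; the two rings share the bond between C2 and C6. O5 sits between the methylene carbon C1 and the ring-fusion carbon C6. C7 is a methylene group between C1 and the other ring-fusion carbon, C2. C9 is the methylene tip of the small ring.

The products are `[CH2:7]=[CH:2][CH:6]=[CH2:9]` and `[O:5]=[CH2:1]`. Three bonds break: C9-C2, C7-C1 and O5-C6. In the drawn structures C2-C7 rises to a double bond, C1-O5 rises to a double bond, and C9-C6 rises to a double bond. The reacting atoms form a ring of six at the transition state.

What is open? Where on the path does the transition state lie? How high is it? Do the breaking bonds change together or one after the other?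

Two conventions come before any number. For the bonds, by bond order is meant the Wiberg bond order in the IAO basis. For the energies, unless something else is named, an energy here is an electronic energy at B3LYP-D3(BJ)/def2-SVP in the gas phase, and a barrier is counted from the minimum at the reactant end of the path.

Where is the top of the path, and how do the three breaking bonds stand there? The things to look at are the opened side of the small ring, the carbon-oxygen contact at C6, and the link that still holds the formaldehyde carbon to C7. In the calculation, 48% into the stretch of the path in which the bonds change, the electronic energy at B3LYP-D3(BJ)/def2-SVP in the gas phase stands at 69.7 kcal/mol above the minimum at the reactant end of the path; C9-C2 is 2.27 Å long (bond order 0.37), C7-C1 is 1.75 Å long (0.69), O5-C6 is 1.92 Å long (0.40).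

How high is the climb? The path itself shows a barrier in electronic energy above the minimum at the reactant end of the path at B3LYP-D3(BJ)/def2-SVP in the gas phase that comes to 69.7 kcal/mol. A single-point energy on the same geometries yields a barrier in electronic energy above the minimum at the reactant end of the path at ωB97M-V/def2-TZVP//B3LYP-D3(BJ)/def2-SVP in the gas phase that comes to 76.2 kcal/mol.

Do the bonds change one after the other? As for the two carbon-carbon bonds, along the path C9-C2 changes before C7-C1.

What is left to see is the product end of the stretch, where the two fragments have to be told apart. The distances from C1 to C7 and from O5 to C6 say how the formaldehyde unit stands to the four-carbon chain, and the distance from C9 to C2 describes how far the small ring has opened. Close to the end, 96% into the stretch of the path in which the bonds change, the electronic energy at B3LYP-D3(BJ)/def2-SVP in the gas phase stands at 36.0 kcal/mol above the minimum at the reactant end of the path; C9-C2 is 2.43 Å long (bond order 0.02), C7-C1 is 2.28 Å long (0.12), O5-C6 is 2.37 Å long (0.04).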